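A: Start with `C[O:5][N:1](C)[N:8]=[C:4]=O`. N1 carries three things: a methyl group, the methoxy oxygen O5, and N8. N8 is the nitrogen end of an isocyanate group, and C4 is that group's carbon, with its own terminal oxygen.

B: And the product?

A: `C[O:5][C:4](=O)/[N:8]=[N:1]/C`. The methoxy group now sits on C4, which makes a methyl ester. The bond O5-C4 forms and N1-O5 breaks. N1-N8 rises to a double bond, and N8-C4 drops to a single bond.

B: So the reacting atoms N1, N8, C4 and O5 close a ring of four atoms at the transition state. What would one say from the drawing alone?

A: The forecaster reasoned that a weak nitrogen-oxygen bond is traded for a strong carbon-oxygen bond. It reasoned that so much driving force should put the transition state on the reactant side.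

B: And the sequence of the two bonds?

A: The forecaster pictured the isocyanate carbon as electrophilic and the methoxy oxygen as a lone-pair nucleophile. The attack of oxygen on carbon would then open the reaction, and the cleavage at nitrogen was expected to come behind it. The forecaster thought that both belong to one continuous motion, so it expected a path without an intermediate plateau.

B: The height?

A: The forecaster argued that a four-centre shift should cost something, but that the electrophilic carbon and the weak bond should bring the cost down.

B: Then let us walk the path. Conventions, please.

A: On energies, unless something else is named, an energy here is an electronic energy at B3LYP-D3(BJ)/def2-SVP in the gas phase, and a barrier is counted from the minimum at the reactant end of the path. On the bonds, by bond order is meant the Wiberg bond order in the IAO basis, by charge the IAO charge.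

B: Take a point on the way up and watch the oxygen between its two partners.

A: In the calculation, at 24% of the stretch of the path in which the bonds change the electronic energy at B3LYP-D3(BJ)/def2-SVP in the gas phase is 25.1 kcal/mol above the minimum at the reactant end of the path, with O5-C4 at 1.86 Å (bond order 0.31), N1-O5 at 1.66 Å (0.77).

B: Where does the top come?

A: The transition state comes at 40% of the stretch of the path in which the bonds change. The optimised saddle point stands for a barrier of 29.9 kcal/mol in electronic energy above the minimum at the reactant end of the path at B3LYP-D3(BJ)/def2-SVP in the gas phase. A single-point energy on the same geometry yields a barrier of 31.6 kcal/mol in electronic energy above the minimum at the reactant end of the path at ωB97M-V/def2-TZVP//B3LYP-D3(BJ)/def2-SVP in the gas phase.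

B: How did the estimate of the height fare?

A: The blind forecast of 28.0 kcal/mol for the barrier in electronic energy above the minimum at the reactant end of the path at B3LYP-D3(BJ)/def2-SVP in the gas phase lies 1.9 kcal/mol under the calculated value and counts as a hit.

B: Now the position of the saddle point.

A: The blind forecast that the transition state would be early does not hold: judged by how far the bond changes have come, the transition state is central.

B: Which of the two bonds to O5 moves when?

A: Two markers speak to that: O5-C4 reaches half of its change at 42% of the stretch of the path in which the bonds change, and N1-O5 reaches half of its change at 44% of that stretch. As for the sequence, the blind forecast that O5-C4 would change before N1-O5 along the path does not hold: along the path O5-C4 and N1-O5 change together.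

B: Look at the oxygen once again on the product side of the top.

A: There, at 73% of the stretch of the path in which the bonds change the electronic energy at B3LYP-D3(BJ)/def2-SVP in the gas phase is 13.8 kcal/mol above the minimum at the reactant end of the path, with O5-C4 at 1.43 Å (bond order 0.92), N1-O5 at 2.13 Å (0.08).

B: And the number of stages along the whole path?

A: The blind forecast that the path would run in one stage holds: the path has a single stage.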